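At the reactant end of the path stand two partners, and the whole step as drawn is `O=C(C(F)(F)F)/[CH:8]=[S+:4]/[O-:3].FC(F)(F)C[C:6]#[CH:9]>>O=C(C(F)(F)F)[C@H:8]1[S:4][O:3][CH:9]=[C:6]1CC(F)(F)F`. The step drawn here, read from left to right, is a 1,3-dipolar cycloaddition of a sulfine (a thiocarbonyl oxide) to an alkyne. This sulfine has two forms, and this step starts from the one with the larger group on carbon across from the oxygen; its barrier and reaction energy count from that form alone.

Start with the sulfine. C8 carries one hydrogen and a carbonyl group, and that carbonyl group bears a trifluoromethyl group. C8 is doubly bonded to S4, and S4 is bonded to O3, with a formal positive charge on S4 and a formal negative charge on O3. In the alkyne, C6 and C9 share a triple bond. C9 is the terminal carbon with its hydrogen, and C6 bears a methylene group that ends in a second trifluoromethyl group.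

Two bonds form in this step: C8-C6 and O3-C9. The product `O=C([C@H:8]1[S:4][O:3][CH:9]=[C:6]1CC(F)(F)F)C(F)(F)F` has a five-membered ring of one sulfur, one oxygen and three carbons, and it carries no formal charges. In that drawn ring, C8-S4 is a single bond and C6-C9 a double bond. C8 keeps its hydrogen and its carbonyl group, and it is a stereocentre in the product.

Now to the path itself. Unless something else is named, barriers are counted from the complex of the two partners and given in electronic energy, in the gas phase, at B3LYP-D3(BJ)/def2-SVP. Charges are IAO charges and bond orders are Wiberg bond orders in the IAO basis.

How far apart are C8 and C6, and O3 and C9, near the start of the stretch in which the bonds change, and what is the energy there? In the calculation, the point at 2% of the stretch of the path in which the bonds change has an electronic energy at B3LYP-D3(BJ)/def2-SVP in the gas phase of 8.5 kcal/mol above the complex of the two partners, with 2.67 Å for C8-C6 (bond order 0.06), 2.48 Å for O3-C9 (0.07).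

Where does the transition state lie? 39% of the stretch of the path in which the bonds change lies before the transition state. Judged by how far the bond changes have come at the transition state, 31% on average (under 40% early, over 60% late), the transition state is early; the per cent of the stretch says where it lies on the way, which is another measure.

How high is that saddle point? The calculation puts it at a barrier of 16.5 kcal/mol at B3LYP-D3(BJ)/def2-SVP in the gas phase, in electronic energy, above the complex of the two partners. Beside that stands a barrier of 25.5 kcal/mol at ωB97M-V/def2-TZVP//B3LYP-D3(BJ)/def2-SVP in the gas phase, in electronic energy, above the complex of the two partners. The reacting atoms at the transition state form a ring of five atoms. The carbonyl group on C8 is s-trans there, with its oxygen on the side of its bond to C8 away from the double bond C8-S4. Along the path the bonds change in one stage.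

What lengths and bond orders do C8-C6 and O3-C9 reach near the close of the stretch? Along the path, the point at 97% of the stretch of the path in which the bonds change has an electronic energy at B3LYP-D3(BJ)/def2-SVP in the gas phase of 38.0 kcal/mol below the complex of the two partners, with 1.64 Å for C8-C6 (bond order 0.92), 1.40 Å for O3-C9 (1.04). At 97% of that stretch the path is not yet at its end: the energy there lies 18.3 kcal/mol above the minimum at the product end of the path. The whole step carries a -56.3 kcal/mol reaction energy at B3LYP-D3(BJ)/def2-SVP in the gas phase, in electronic energy, between the minima at the two ends of the path. Oxidised sulfur needs a larger basis than def2-SVP. This step's reaction energy is better taken from ωB97M-V/def2-TZVP, which on the same geometries gives -47.4 kcal/mol.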